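Notes to self, starting from the groups at the reacting atoms as drawn: `N=[C:2]=[CH:3][N:4]=[CH2:5]>>[H]/N=[C:2]1\[CH:3]=[N:4][CH2:5]1`. Sorted by what happens to the bonds, this step stands with steps that start from one molecule, from a public data set, recomputed alike, in which likewise a carbon-carbon bond forms, a carbon-nitrogen single bond becomes a double bond, a carbon-carbon double bond becomes a single bond and a carbon-nitrogen double bond becomes a single bond. Of a structure only the changing bonds, and which of them have an atom in common, decide on membership; 10 non-hydrogen atoms is the largest member's size. The reactant is an open chain of five heavy atoms: an unlabelled nitrogen carrying one hydrogen, then C2, C3, N4 and C5. C2 carries no hydrogen and has two double bonds, one to that nitrogen and one to C3. C3 bears one hydrogen and has a single bond to N4. N4 has no hydrogen; it sits between C3 and C5, with its double bond to C5. C5 is a methylene end with two hydrogens. The step reaches from that end of the chain back into it: C5-C2 forms, a new carbon-carbon bond between the methylene end and the carbon that carries the nitrogen. C3-C2 drops to a single bond, C3-N4 rises to a double bond, and C5-N4 drops to a single bond. New in the product is a four-membered ring of C2, C3, N4 and C5, with C5 now a ring methylene bonded to C2 and N4, and C2 bearing its double bond to the nitrogen outside the ring. On geometries from B3LYP-D3(BJ)/def2-SVP throughout: electronic energies in the gas phase, with barriers from the minimum at the reactant end of the path. From B3LYP-D3(BJ)/def2-SVP to ωB97M-V/def2-TZVP this step's barrier goes from 34.0 kcal/mol to 33.5 kcal/mol: by -0.5 kcal/mol. The 289 steps of its class computed alike show -0.8 kcal/mol in the median for that change, eight of ten between -3.4 kcal/mol and +0.7 kcal/mol: this step lies inside that span. Here the allowance outweighs the class's median move, -0.8 kcal/mol; for a next step computed alike expect the barrier at ωB97M-V/def2-TZVP within 2.6 kcal/mol of its barrier at B3LYP-D3(BJ)/def2-SVP plus the class's median: the sum lay that near in eight of ten or more of the steps counted. Taken as it is, this step's barrier at B3LYP-D3(BJ)/def2-SVP misses the one at ωB97M-V/def2-TZVP by 0.5 kcal/mol; the sum with the median, 33.2 kcal/mol, is 0.3 kcal/mol off, within the allowance. The 289 steps counted include this step.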